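Which bonds change when `C[CH2:6][C:4](=O)[CH:8]=[N+:7]=[N-:5]>>C[CH2:6][CH:8]=[C:4]=O.[N:7]#[N:5]` runs from left to right?

The bond to be made is C6-C8, and the bonds to be broken are C6-C4 and C8-N7. As drawn, from left to right, this step is a Wolff rearrangement. The reactant `C[CH2:6][C:4](=O)[CH:8]=[N+:7]=[N-:5]` is a diazo ketone. Its carbonyl carbon C4 carries the ethyl group through the methylene carbon C6, and it also carries the diazo carbon C8. C8 bears one hydrogen and is joined to N7, the central nitrogen, with a formal positive charge; the terminal N5 has the formal negative charge. C6, with its methyl group, passes from C4 to C8. C4-C8 rises to a double bond, and the product `C[CH2:6][CH:8]=[C:4]=O` is a ketene, with C4 doubly bonded to C8 and to oxygen. N7 and N5 leave as dinitrogen, `N#N`, with a triple bond between them.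

Nothing was optimised in a solvent model: the gas-phase geometries are kept, and the energy in such a model is computed on them as they are; the barriers told here are electronic energies, all at B3LYP-D3(BJ)/def2-SVP; each barrier stands above the reactant at its lowest located minimum. For this step the calculation gives a barrier of 43.7 kcal/mol in a conductor-like polarizable continuum model of acetonitrile and of 44.5 kcal/mol in the SMD (solvation model based on density) continuum model of acetonitrile: the change of model shifts the barrier by +0.8 kcal/mol. Among the steps counted for the class, 110 in all, eight of ten shifts lie from +0.3 kcal/mol to +0.8 kcal/mol, around a median of +0.6 kcal/mol; this step is one of the counted; it lies at the upper edge of that span. Should a further step of the class come up, the barrier in the conductor-like model of acetonitrile plus 0.6 kcal/mol serves as the estimate of the one in the SMD model of acetonitrile, in most cases within 0.3 kcal/mol (so far does the span reach from its median); that margin is on the change of model alone. On the present step 43.7 kcal/mol plus 0.6 kcal/mol comes out at 44.3 kcal/mol, and the calculation in the SMD model of acetonitrile has 44.5 kcal/mol, a distance of 0.2 kcal/mol, inside the margin; without the 0.6 kcal/mol of the rule the gap is 0.8 kcal/mol.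

How often such an estimate holds was counted on some computed cases of the class; for further cases it may hold less often.

On the same geometries the more reliable ωB97M-V/def2-TZVP puts this step's gas-phase barrier 10.4 kcal/mol lower than B3LYP-D3(BJ)/def2-SVP does.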